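`C/[CH:2]=[C:9](N)/[C:8](N)=[N:4]/N`

Let us draw the ring on the board: four atoms, C2, C9, C8 and N4, and every bond that changes lies among them. The open-chain reactant is `C/[CH:2]=[C:9](N)/[C:8](N)=[N:4]/N`. We read it from the left. A methyl group sits on C2, C2 is doubly bonded to C9, C9 carries an amino group and is singly bonded to C8, C8 carries another amino group and is doubly bonded to N4, and N4 carries the terminal amino group. The product is `C[CH:2]1[N:4](N)[C:8](N)=[C:9]1N`, a four-membered ring with one nitrogen in it.

What has to happen is plain from the two drawings. C2-N4 forms, and that closes the ring. C9-C2 drops to a single bond. C8-C9 rises to a double bond. C8-N4 drops to a single bond. So we have one new bond between the chain ends and a shift of the two double bonds into one double bond in the middle.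

Now we write our questions beside the drawing. How high is the climb? Where on the path does the transition state lie? How far apart are C2 and N4 at the points we visit, and how much bond is there between them? Does the path have one stage or several?

We need two conventions to go on. For the bonding, charges are IAO charges and bond orders are Wiberg bond orders in the IAO basis. For the energies, unless something else is named, an energy here is an electronic energy at B3LYP-D3(BJ)/def2-SVP in the gas phase, and a barrier is counted from the minimum at the reactant end of the path.

We start near the reactant end and keep our eyes on the two chain ends, C2 and N4. The calculation gives that at 25% of the stretch of the path in which the bonds change the electronic energy at B3LYP-D3(BJ)/def2-SVP in the gas phase is 31.5 kcal/mol above the minimum at the reactant end of the path, with C2-N4 at 2.39 Å (bond order 0.16).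

Next we look for the top of the path, still watching the same pair of atoms. According to the calculation, at 65% of that stretch the energy is 46.4 kcal/mol, with C2-N4 at 1.99 Å (bond order 0.56). As for the place of the summit, the transition state lies at 65% of the stretch of the path in which the bonds change, and judged by how far the bond changes have come, the transition state is central. The calculation gives a 46.4 kcal/mol barrier in electronic energy above the minimum at the reactant end of the path at B3LYP-D3(BJ)/def2-SVP in the gas phase. A second treatment on the same geometries gives a 47.2 kcal/mol barrier in electronic energy above the minimum at the reactant end of the path at ωB97M-V/def2-TZVP//B3LYP-D3(BJ)/def2-SVP in the gas phase.

On the progress of the ring-closing bond itself, the calculation finds that C2-N4 reaches half of its change at 60% of the stretch of the path in which the bonds change. On the question of stages, the path has a single stage.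

What remains is the product end, where we ask what the closed ring looks like at the C2 and N4 corner. There the calculation gives that at 99% of the stretch of the path in which the bonds change the electronic energy at B3LYP-D3(BJ)/def2-SVP in the gas phase is 36.0 kcal/mol above the minimum at the reactant end of the path, with C2-N4 at 1.59 Å (bond order 0.88).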